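`C[C:3]#[N+:7][O-:8].COC[C:1]#[N:5]>>COC[c:1]1[o:8][n:7][c:3](C)[n:5]1`

`C[C:3]#[N+:7][O-:8].c1coc([C:1]#[N:5])n1>>C[c:3]1[n:7][o:8][c:1](-c2ncco2)[n:5]1`

Taken from left to right as drawn, the one reaction is a 1,3-dipolar cycloaddition of a nitrile oxide to a cyano group and so is the other.

Same in both: the left-hand side holds the same nitrile oxide, a chain of C3, N7 and O8 with a methyl group on C3, a formal plus on N7 and a formal minus on O8. Its partner carries a cyano group, C1 triple-bonded to N5. In the methoxymethyl member, C1 carries a methoxymethyl group; in the oxazol-2-yl member, it carries an oxazole ring, bonded through the ring carbon between oxygen and nitrogen. The right-hand side is one neutral molecule in each case, with a five-membered ring of C1, O8, N7, C3 and N5. New on the right: C3-N5 forms and O8-C1 forms, two bonds, and these close the ring. Gone on the right: the triple bonds C3-N7 and N5-C1, whose atoms are now neighbours in the ring, and the two formal charges. The one change between the members is the group on C1. On the left it is bonded to the cyano carbon, on the right to the ring carbon, and on both sides it sits directly on an atom whose bonds change: C1 takes the new bond to O8 and gives up its triple bond to N5.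

Either member's reaction energy is a difference between the separate, relaxed molecules of the two sides: right-hand side less left-hand side; the same structures, those optimised in the gas phase, are used in both media; which member has the lower, that is the more negative, reaction energy is said only for differences above 1.0 kcal/mol; only the medium changes; the reaction energies stay electronic and at B3LYP-D3(BJ)/def2-SVP.

The methoxymethyl member has a reaction energy of -55.6 kcal/mol in the gas phase, the oxazol-2-yl member one of -57.4 kcal/mol: a difference of 1.8 kcal/mol, and the oxazol-2-yl member lies lower.

For the reaction energy in a conductor-like polarizable continuum model of toluene the calculation returns -53.1 kcal/mol for the methoxymethyl member and -56.0 kcal/mol for the oxazol-2-yl member; the oxazol-2-yl member's reaction energy is the lower of the two, by 2.9 kcal/mol.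

The oxazol-2-yl member's reaction energy less the methoxymethyl member's equals the energy of an exchange on paper, in which the oxazol-2-yl member's reaction runs forwards and the methoxymethyl member's backwards.

The methoxymethyl member's reaction energy shifts by +2.5 kcal/mol between the gas phase and the conductor-like model of toluene; the oxazol-2-yl member's shifts by +1.4 kcal/mol; that takes the difference from -1.8 kcal/mol to -2.9 kcal/mol: a change of 1.1 kcal/mol.

In this class, where 60 pairs of 45 reactions are counted, the median sizes are 1.9 kcal/mol for the shift of a reaction energy and 0.4 kcal/mol for the change of a difference; in eight pairs out of ten the change stays at 0.6 kcal/mol or less; a lower member can be named in the gas phase in 39 pairs: in the conductor-like model of toluene the same member is lower in 37, the other in none, and the call is too close in 2; this pair was itself counted.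

Looking ahead to the next pair of this class, carry the difference in the gas phase over unchanged; eight times out of ten the difference in the conductor-like model of toluene lies within 0.6 kcal/mol of that; the lower member stays the lower in 37 of 39 pairs that can be ranked; one reaction energy alone shifts by 1.9 kcal/mol in the median, at least double the 0.4 kcal/mol of a difference; the 0.6 kcal/mol reflects how the differences scatter, not how accurate the continuum model is.

This pair's own difference changes by 1.1 kcal/mol between the two settings, outside the rule's 0.6 kcal/mol; the ranking is the same both times: the oxazol-2-yl member lies lower in the gas phase and in the conductor-like model of toluene.

How often such an estimate holds was counted on some computed cases of the class; for further cases it may hold less often.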